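How far along its path does the saddle point lie in this reaction: `C/[N:5]=[N+:6](\C)[N-:2]C(=O)C(F)(F)F.C[C:7]#[C:4]C(F)(F)F>>C[N:5]1[N:6](C)[N:2](C(=O)C(F)(F)F)[C:7](C)=[C:4]1C(F)(F)F`?

Start with the bonds. Two new bonds have to be made, N5-C4 and N2-C7, and each of them joins one molecule to the other. N5-N6 drops to a single bond. C4-C7 is a triple bond on the left and a double bond on the right. No bond breaks as drawn: every pair of atoms joined on the left is still joined on the right.

As drawn, from left to right, this step is a 1,3-dipolar cycloaddition of an azimine to an alkyne.

Now go through the two molecules slowly, atom by atom. The azimine `C/[N:5]=[N+:6](\C)[N-:2]C(=O)C(F)(F)F` is an open chain of three nitrogens, N5, N6 and N2, with N6 in the middle. N5 is one end of that chain; it carries a methyl group and is doubly bonded to N6. N6 carries a second methyl group and a formal positive charge. N2, the other end, carries a formal negative charge and a trifluoroacetyl group, bonded through its carbonyl carbon. So a carbonyl group stands right next to the reacting atom N2.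

The alkyne `C[C:7]#[C:4]C(F)(F)F` brings two reacting atoms, C7 and C4, the carbons of the triple bond. C7 bears a methyl group and C4 bears a trifluoromethyl group.

Now pair them up. N5, the end of the chain with the methyl group, meets C4, the carbon with the trifluoromethyl group. N2, the end with the trifluoroacetyl group, meets C7, the carbon with the methyl group. The two ends of the chain carry different groups, and so do the two carbons, so two pairings can be drawn; the reaction as drawn has this one. The middle atom N6 makes no new bond to either carbon. At the saddle point, N5, N6, N2, C7 and C4 form a ring of five atoms.

The product `C[N:5]1[N:6](C)[N:2](C(=O)C(F)(F)F)[C:7](C)=[C:4]1C(F)(F)F` has a ring of five atoms as drawn, three nitrogens in a row and two carbons. Read along it from N5: N6, N2, C7, C4, and back to N5. The formal charges of the azimine are gone. Every group stays on its atom: a methyl group on N5, a methyl group on N6, the trifluoroacetyl group on N2, a methyl group on C7 and the trifluoromethyl group on C4. C4-C7 is the double bond of the ring.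

Energies are electronic, at B3LYP-D3(BJ)/def2-SVP in the gas phase, counted from the complex of the two partners; how far a bond has come means the share made of its change in Wiberg bond order between the path's two ends. 14.9 kcal/mol up to the saddle point, -47.6 kcal/mol from end to end of the path. The saddle point has N5-C4 at 2.13 Å (bond order 0.34) and N2-C7 at 2.19 Å (bond order 0.29). There the two forming bonds have come 30% of their way on the mean; in its class, 158 steps computed alike, the median is 30% and eight of ten lie between 28% and 32%: this step lies inside that span. Up to a reaction energy of -51.5 kcal/mol, their median, these steps make up the more downhill half, with saddle points at a median of 29%; the other half at 30%: within a point of each other: in this class the two halves do not part; this step is of the less downhill half. Beside two other classes computed alike, from the most downhill on, each with its median reaction energy and the median of how far the bonds have come at its saddle points: this step's class, 158 steps: -51.5 kcal/mol, 30%; a loss of carbon dioxide from a beta-lactone ([2+2] cycloreversion to an alkene), 142 steps: -14.7 kcal/mol, 59%; an azide-tetrazole ring closure, 382 steps: +0.9 kcal/mol, 36%. A next step of this step's class has 2 points to allow for around the class's median: eight of ten or more of its steps keep within that. At the more reliable ωB97M-V/def2-TZVP the median reaction energy for the azide-tetrazole ring closure would be about -5 kcal/mol in place of +0.9 kcal/mol, so over half of the steps counted for it are downhill, not uphill.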